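Look at what is drawn. The diene `C/[CH:6]=[CH:8]\[CH:3]=[CH2:5]` has a methyl group on C6 and a bare methylene end at C5. The aldehyde `C1COC([CH:2]=[O:4])O1` has a 1,3-dioxolan-2-yl group on its carbonyl carbon C2, and the aldehyde `CC(=O)OC[CH:2]=[O:4]` has an acetoxymethyl group on that same carbon. That is the one change, and it stands directly on a reacting atom. The 1,3-dioxolan-2-yl member is drawn as `C/[CH:6]=[CH:8]\[CH:3]=[CH2:5].C1COC([CH:2]=[O:4])O1>>C[C@@H:6]1[CH:8]=[CH:3][CH2:5][C@H:2](C2OCCO2)[O:4]1`. C5-C2 forms and C6-O4 forms, so a ring of six atoms closes with the oxygen in it. C2-O4 drops to a single bond, C3-C8 rises to a double bond, and C5-C3 and C8-C6 drop to single bonds.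

The forecaster reasoned that the two oxygens on the ring carbon next to C2 would pull electron density out of the carbonyl carbon. That carbon should then be a readier acceptor for C5. The acetoxymethyl group should pull with only one oxygen, and the forecaster judged that its ester carbonyl would sit too far out to add much. The forecaster assumed that both groups would work only inductively. The forecaster concluded that the 1,3-dioxolan-2-yl member would have the lower barrier, and it guessed a figure for the gap.

The level is ωB97M-V/def2-TZVP//B3LYP-D3(BJ)/def2-SVP in the gas phase, the energies are given in electronic energy and a barrier is counted from the separated molecules, unless something else is named. The members are compared by their exo transition states, and the endo ones are left out. The blind forecast that the 1,3-dioxolan-2-yl member would have the lower barrier holds: the barrier in electronic energy above the separated molecules at ωB97M-V/def2-TZVP//B3LYP-D3(BJ)/def2-SVP in the gas phase for the acetoxymethyl member, 28.6 kcal/mol, is higher than that for the 1,3-dioxolan-2-yl member, 22.9 kcal/mol. On the size of the gap, the blind forecast of 1.5 kcal/mol for the gap by which the 1,3-dioxolan-2-yl member would lie below the other, both barriers taken in electronic energy above the separated molecules at ωB97M-V/def2-TZVP//B3LYP-D3(BJ)/def2-SVP in the gas phase, came out 4.2 kcal/mol too small. Set side by side, the barrier in electronic energy above the separated molecules at ωB97M-V/def2-TZVP//B3LYP-D3(BJ)/def2-SVP in the gas phase of the 1,3-dioxolan-2-yl member lies 5.7 kcal/mol below that of the acetoxymethyl member.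

Now the transition states of the two members. Charges are IAO charges and bond orders are Wiberg bond orders in the IAO basis, at B3LYP-D3(BJ)/def2-SVP. C5-C2 is the bond that closes on the carbon carrying the changed group, and C6-O4 is the bond that closes on the oxygen beside it. At the transition state of the 1,3-dioxolan-2-yl member, C5-C2 is further along than C6-O4. How far along the path do the two transition states stand? The transition state is early in both members. And what of the bond changes and the charges on the reacting atoms? The two members are about the same in the share of its change in bond order that C5-C2 has made, the share of its change in bond order that C6-O4 has made, the charge on C5, the charge on C6, the charge on C2 and the charge on O4, all at the transition state.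

At the product end of the step, the reaction energy in electronic energy between the separate, relaxed molecules of the two sides at ωB97M-V/def2-TZVP//B3LYP-D3(BJ)/def2-SVP in the gas phase for the acetoxymethyl member, -31.0 kcal/mol, is higher than that for the 1,3-dioxolan-2-yl member, -35.0 kcal/mol. And the barriers from the calculation that supplied the geometries? The barrier in electronic energy above the separated molecules at B3LYP-D3(BJ)/def2-SVP in the gas phase for the 1,3-dioxolan-2-yl member, 16.1 kcal/mol, is lower than that for the acetoxymethyl member, 22.0 kcal/mol.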